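In the reaction as drawn, `C[C:7](=[O:2])[N:6](C)[CH:4]=O>>C/[C:7]([O:2][CH:4]=O)=[N:6]\C`, C4-O2 forms and N6-C4 breaks. A carbon-oxygen bond forms, a carbon-nitrogen bond breaks, a carbon-nitrogen single bond becomes a double bond and a carbon-oxygen double bond becomes a single bond: this pattern the step shares with the other members of its class, steps that start from one molecule, all from two public data sets, all recomputed at one level. For the class it counts which bonds change and which of them share an atom, nothing else in the molecule; no member has more than 10 non-hydrogen atoms. The reactant is an open-chain imide built around one nitrogen, N6. N6 carries three carbon substituents: a methyl group, the acetyl carbon C7 and the formyl carbon C4. C7 bears a methyl group and the doubly bonded oxygen O2, and C4 bears a hydrogen and an unlabelled doubly bonded oxygen. C4 and C7 are linked only through N6, and O2 stands three bonds from C4 along the chain O2, C7, N6, C4. The new bond runs from the acetyl oxygen to the formyl carbon, the carbon that also loses its bond to nitrogen. The other two changes meet at C7: N6-C7 rises to a double bond and C7-O2 drops to a single bond. At the saddle point C4, O2, C7 and N6 form a ring of four atoms. The product is an open-chain imidate: O2 now links C7 to C4, C4 bears O2 in place of N6, and N6, double-bonded to C7, bears one methyl group as its only other substituent. Measured from the minimum at the reactant end of the path, the two barriers share one level, B3LYP-D3(BJ)/def2-SVP, which also gave geometries and harmonic frequencies; the gas counts as ideal, 1 atm, 298.15 K; in this class one molecule passes through the saddle point. From electronic to Gibbs free energy a barrier adds three changes: zero-point energy, thermal enthalpy, and entropy times minus the temperature. This step's barrier: 41.7 kcal/mol in electronic energy, 39.7 kcal/mol in free energy; the correction is -2.0 kcal/mol. By itself the entropy term is -0.3 kcal/mol: on one molecule's way to the saddle point, translation and nearly all rotation stay as they were. In the 111 steps counted for this class the median correction is -2.3 kcal/mol, four in five from -3.1 kcal/mol to -1.1 kcal/mol; this step's correction lies inside that range. On a further step of the class take 2.3 kcal/mol off the electronic barrier and keep a margin of 1.2 kcal/mol: that held in at least four of five counted steps. For this step the median correction gives 39.4 kcal/mol, the computed barrier 39.7 kcal/mol: a gap of 0.3 kcal/mol, inside the margin.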